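How high is the barrier of the step below at each level of theory, and how far does that number differ from level to level?

In `Fc1ccccc1-c1cc[c:8]([N:9]=[N+:4]=[N-:1])[n:3]c1>>Fc1ccccc1-c1cc[c:8]2[n:9][n:4][n:1][n:3]2c1`, the azide chain N9, N4, N1 stands on C8, and C8 is the ring carbon next to the ring nitrogen N3. The chain ends in N1, which carries a formal negative charge, while N4 in the middle carries a formal positive charge. N3 bears neither a hydrogen nor a substituent. On the far side of the pyridine ring, opposite C8, sits the fluorophenyl group, with its fluorine on the carbon next to the bond between the two rings. The reacting atoms lie in the azide chain and at the neighbouring positions C8 and N3, and the new bond N3-N1 forms between the end of the chain and the ring nitrogen. The product as drawn has a five-membered ring fused to a six-membered ring and carries no formal charges. C8 and N3 are the two atoms that both rings share. As drawn, from left to right, this step is an azide-tetrazole ring closure.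

The saddle point and the minima on both sides were optimised at B3LYP-D3(BJ)/def2-SVP, and every other level is a single point on those geometries. How high is the barrier to closing N3-N1? How far does the number shift with each change of level? What reaction energy belongs to each level?

The level is B3LYP-D3(BJ)/def2-SVP in the gas phase and the energies are given in electronic energy, unless something else is named; a barrier is counted from the reactant at its lowest located minimum.

The shifts come first. With the basis set held, at B3LYP-D3(BJ)/def2-SVP, in electronic energy, the D3(BJ) dispersion term moves the barrier, counted from the reactant at its lowest located minimum, by 0.7 kcal/mol, which counts as about the same. A change of functional on that basis set comes next, and here set against B3LYP-D3(BJ)/def2-SVP, PBE0-D3(BJ)/def2-SVP//B3LYP-D3(BJ)/def2-SVP moves the barrier, counted from the reactant at its lowest located minimum, by 0.2 kcal/mol, which counts as about the same, both in electronic energy in the gas phase. Two levels remain, and each of them changes functional and basis set at once. For the first of the two, set against B3LYP-D3(BJ)/def2-SVP, ωB97X-D/6-311+G(d,p)//B3LYP-D3(BJ)/def2-SVP moves the barrier, counted from the reactant at its lowest located minimum, by 0.3 kcal/mol, which counts as about the same, both in electronic energy in the gas phase. For the second, set against B3LYP-D3(BJ)/def2-SVP, ωB97X-D/def2-TZVP//B3LYP-D3(BJ)/def2-SVP raises the barrier, counted from the reactant at its lowest located minimum, by 1.2 kcal/mol, both in electronic energy in the gas phase.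

Now the barriers themselves, in the same order of levels. The level of the optimisation carries a barrier in electronic energy above the reactant at its lowest located minimum at B3LYP-D3(BJ)/def2-SVP in the gas phase that comes to 20.7 kcal/mol. Next stands a barrier in electronic energy above the reactant at its lowest located minimum at B3LYP/def2-SVP//B3LYP-D3(BJ)/def2-SVP in the gas phase that comes to 21.3 kcal/mol. The change of functional brings a barrier in electronic energy above the reactant at its lowest located minimum at PBE0-D3(BJ)/def2-SVP//B3LYP-D3(BJ)/def2-SVP in the gas phase that comes to 20.9 kcal/mol. Then the calculation has a barrier in electronic energy above the reactant at its lowest located minimum at ωB97X-D/6-311+G(d,p)//B3LYP-D3(BJ)/def2-SVP in the gas phase that comes to 21.0 kcal/mol. The fifth level closes the series with a barrier in electronic energy above the reactant at its lowest located minimum at ωB97X-D/def2-TZVP//B3LYP-D3(BJ)/def2-SVP in the gas phase that comes to 21.9 kcal/mol.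

The remaining question concerns the two ends of the step, the azide on the left and the fused rings on the right. The level of the optimisation gives a 1.8 kcal/mol reaction energy in electronic energy between the separate, relaxed molecules of the two sides at B3LYP-D3(BJ)/def2-SVP in the gas phase. Next stands a 2.6 kcal/mol reaction energy in electronic energy between the separate, relaxed molecules of the two sides at B3LYP/def2-SVP//B3LYP-D3(BJ)/def2-SVP in the gas phase. The change of functional brings a -2.5 kcal/mol reaction energy in electronic energy between the separate, relaxed molecules of the two sides at PBE0-D3(BJ)/def2-SVP//B3LYP-D3(BJ)/def2-SVP in the gas phase. Then comes a -3.0 kcal/mol reaction energy in electronic energy between the separate, relaxed molecules of the two sides at ωB97X-D/6-311+G(d,p)//B3LYP-D3(BJ)/def2-SVP in the gas phase. The fifth level closes the series with a -2.8 kcal/mol reaction energy in electronic energy between the separate, relaxed molecules of the two sides at ωB97X-D/def2-TZVP//B3LYP-D3(BJ)/def2-SVP in the gas phase.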